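Question: for the step `[H]/N=C(OC)/[N:7]=[CH:8]\C>>[H]/N=C(OC)/[NH+:7]=[C-:8]\C`, what does a forecast made from the structures alone say about the barrier, the changing bond lengths and the position of the transition state, and what does the calculation give?

The forecaster thought at once of a hydrogen shift between two neighbouring atoms and expected nothing else in the molecule to change. As drawn, the reactant `[H]/N=C(/[N:7]=[CH:8]\C)OC` carries H8 on C8, and the product `[H]/N=C(/[NH+:7]=[C-:8]\C)OC` carries it on N7. C8-H8 breaks and N7-H8 forms. N7 bears a formal positive charge in the product and C8 a formal negative one, and the three reacting atoms form a ring of three atoms at the transition state.

The forecaster reasoned that a charge-separated product of this kind should lie high above the reactant. It reasoned that the transition state would therefore look like the product. The forecaster argued that the methyl group on the carbon and the imino and methoxy groups near the nitrogen would spread the developing charge, and that this should bring down the product and the barrier with it. The forecaster pictured the hydrogen bridging two directly bonded atoms in a tight three-membered arrangement, so that both its bonds would be stretched. The forecaster concluded that the barrier would stay high all the same, and that the transition state should stand only slightly above the product. For the two lengths it guessed a stretched bond on each side of the hydrogen, with the bond to carbon expected to be the longer of the two.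

Now the geometry of the saddle point. The calculation gives 1.18 Å for N7-H8 and 1.34 Å for C8-H8 at the transition state. To describe the bonding a convention is needed: by bond order is meant the Wiberg bond order in the IAO basis, by charge the IAO charge, at B3LYP-D3(BJ)/def2-SVP on the data set's geometries. The calculation then gives N7-H8 with a bond order of 0.46 at the transition state and C8-H8 with a bond order of 0.40. The bond between the two heavy atoms appears as C8-N7 with a bond order of 1.73. On how far each bond to hydrogen has come: N7-H8 has made 51% of its change in bond order, and C8-H8 has made 58% of its change in bond order. As a single figure, on average the two forming and breaking bonds stand at 54% of their change in bond order. The charges found there are 0.34 e on H8, -0.35 e on N7 and -0.10 e on C8.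

The energies come next, and their convention is this: the level is B3LYP-D3/TZVP in the gas phase and the energies are given in electronic energy, unless something else is named; a barrier is counted from the reactant as the data set optimised it on its own. The energies are the RGD1 data set's own, at B3LYP-D3/TZVP; the set assigned the saddle point to this reaction with a trained classifier and reports no path followed from it at a DFT level; bond orders and charges are ours, at B3LYP-D3(BJ)/def2-SVP on the data set's geometries. For the forward step the calculation gives an 87.8 kcal/mol barrier in electronic energy at B3LYP-D3/TZVP in the gas phase (above the reactant as the data set optimised it on its own). Between the two sides it gives a reaction energy of 39.6 kcal/mol in electronic energy at B3LYP-D3/TZVP in the gas phase (between the molecules of the two sides, each as the data set optimised it on its own). For the way back it gives a reverse barrier of 48.2 kcal/mol in electronic energy at B3LYP-D3/TZVP in the gas phase (above the product as the data set optimised it on its own). At this level the transition state thus stands further above the product than the forecaster expected.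

The verdicts are taken item by item. On the forming bond, the blind forecast of 1.30 Å for N7-H8 at the transition state came out 0.12 Å too long, which counts as a hit. On the breaking bond, the forecast of 1.35 Å for C8-H8 came out 0.01 Å too long, which counts as a hit. On the position of the saddle point, the blind forecast that the transition state would be late does not hold: the transition state is central. On the height of the barrier, the blind forecast of 65.0 kcal/mol for the barrier in electronic energy at B3LYP-D3/TZVP in the gas phase (above the reactant as the data set optimised it on its own) came out 22.8 kcal/mol too low.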